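How far apart do two kinds of calculation put the barrier of this step, and what do I allow for on a next step of its class?

Start with what sits on the reacting atoms in `[NH:9]=[CH2:8].[H]/N=[C:7](/C(=O)O)[NH:2]C>>[H]/N=[C:7](/C(=O)O)[NH:9][CH2:8][NH:2]C`: C7 bears a carboxylic acid group and a double bond to an unlabelled nitrogen with one hydrogen, and its third neighbour is N2, which carries a methyl group and one hydrogen. By its class are meant the steps of two public data sets, computed anew, that share its pattern of bonds formed, broken and changed in order between the same elements.

Now take the two molecules in turn. The smaller partner, `[CH2:8]=[NH:9]`, is an imine: C8 is a methylene carbon, doubly bonded to N9, and N9 bears one hydrogen. The other partner, `[H]/N=[C:7](\[NH:2]C)C(=O)O`, is an amidine with C7 between its two nitrogens. The imine brings two reacting atoms, C8 and N9, and the amidine brings two, C7 and N2.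

Four bonds change between these atoms. C8-N2 forms, joining the methylene carbon to the methylated nitrogen. N9-C7 forms, joining the imine nitrogen to the amidine carbon. N2-C7 breaks. C8-N9 drops to a single bond. At the transition state the reacting atoms form a ring of four atoms.

No hydrogen changes its atom in this step as drawn: N9 and N2 each carry one hydrogen on both sides of the arrow. The carboxylic acid group and the double bond from C7 to its unlabelled nitrogen also stand unchanged on both sides. In the product, `[H]/N=[C:7](\[NH:9][CH2:8][NH:2]C)C(=O)O`, C7 bears N9 in place of N2, and the methylene carbon C8 now links N9 to N2, which keeps its methyl group.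

Gas phase, electronic energies, barriers from the separated molecules; the geometries come from B3LYP-D3(BJ)/def2-SVP. Between M06-2X/def2-TZVP and ωB97M-V/def2-TZVP this step's barrier moves by -0.1 kcal/mol: from 46.7 kcal/mol to 46.6 kcal/mol. Over 106 steps of the class, computed alike, that change has a median of -0.8 kcal/mol; its middle eight tenths run from -1.7 kcal/mol to 0.0 kcal/mol: this step lies inside that span. In eight of ten or more of these steps the class's median, added to the barrier at M06-2X/def2-TZVP, gave the barrier at ωB97M-V/def2-TZVP to within 0.9 kcal/mol: on a next step of the class computed alike allow for that much. For this step the sum is 45.9 kcal/mol and the barrier at ωB97M-V/def2-TZVP 46.6 kcal/mol: 0.7 kcal/mol apart, within the allowance; with nothing added the two barriers lie 0.1 kcal/mol apart; this step is one of the 106 steps counted.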